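`Brc1ccc([C:6]#[C:1][CH2:8][S:2][CH:9]=[CH2:5])cc1`

A bromophenyl ring sits on C6, one end of the alkyne whose other end is C1. C1 is joined to the methylene carbon C8, and C8 to sulfur, S2. S2 also carries a vinyl group, with C9 on sulfur and C5 as its terminal methylene carbon. The reaction as drawn is `Brc1ccc([C:6]#[C:1][CH2:8][S:2][CH:9]=[CH2:5])cc1>>Brc1ccc([C:6]([CH2:5][CH:9]=[S:2])=[C:1]=[CH2:8])cc1`. C5-C6 forms and S2-C8 breaks. C9-S2 rises to a double bond, C8-C1 rises to a double bond, and C5-C9 drops to a single bond. C1-C6, drawn triple in the reactant, is drawn double in the product. The step drawn here, read from left to right, is a propargyl Claisen-type [3,3]-sigmatropic rearrangement to an allene.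

The saddle point and the minima on both sides were optimised at B3LYP-D3(BJ)/def2-SVP, and in the optimised saddle point the reacting atoms form a ring of six atoms. Each of the other levels discussed here is a single point on those structures. How high is the barrier at each level, what reaction energy does each assign, and how far does each barrier stand from that of the geometry's own level?

What follows is electronic energy at B3LYP-D3(BJ)/def2-SVP in the gas phase, with each barrier counted from the reactant at its lowest located minimum, wherever nothing else is named. The path to the saddle point has a barrier of 23.1 kcal/mol above the reactant at its lowest located minimum, in electronic energy at B3LYP-D3(BJ)/def2-SVP in the gas phase. Changing the basis set alone returns a barrier of 23.8 kcal/mol above the reactant at its lowest located minimum, in electronic energy at B3LYP-D3(BJ)/def2-TZVP//B3LYP-D3(BJ)/def2-SVP in the gas phase. The next two single points share a basis set. One of them yields a barrier of 24.4 kcal/mol above the reactant at its lowest located minimum, in electronic energy at B3LYP/6-31G(d)//B3LYP-D3(BJ)/def2-SVP in the gas phase. The other of the pair has a barrier of 26.0 kcal/mol above the reactant at its lowest located minimum, in electronic energy at M06-2X/6-31G(d)//B3LYP-D3(BJ)/def2-SVP in the gas phase. The remaining single point returns a barrier of 30.2 kcal/mol above the reactant at its lowest located minimum, in electronic energy at ωB97X-D/def2-TZVP//B3LYP-D3(BJ)/def2-SVP in the gas phase.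

Now the reaction energies, in the same sequence of levels. The step carries a reaction energy of -7.2 kcal/mol between the reactant and the product, each at its lowest located minimum, in electronic energy at B3LYP-D3(BJ)/def2-SVP in the gas phase. Changing the basis set alone brings a reaction energy of -4.1 kcal/mol between the reactant and the product, each at its lowest located minimum, in electronic energy at B3LYP-D3(BJ)/def2-TZVP//B3LYP-D3(BJ)/def2-SVP in the gas phase. The pair sharing a basis set opens with a reaction energy of -5.6 kcal/mol between the reactant and the product, each at its lowest located minimum, in electronic energy at B3LYP/6-31G(d)//B3LYP-D3(BJ)/def2-SVP in the gas phase. Its second member brings a reaction energy of -6.1 kcal/mol between the reactant and the product, each at its lowest located minimum, in electronic energy at M06-2X/6-31G(d)//B3LYP-D3(BJ)/def2-SVP in the gas phase. The remaining single point carries a reaction energy of -4.3 kcal/mol between the reactant and the product, each at its lowest located minimum, in electronic energy at ωB97X-D/def2-TZVP//B3LYP-D3(BJ)/def2-SVP in the gas phase.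

What separates each barrier from that of the geometry's own level? For the change of basis set, going from B3LYP-D3(BJ)/def2-SVP to B3LYP-D3(BJ)/def2-TZVP//B3LYP-D3(BJ)/def2-SVP, in electronic energy in the gas phase, moves the barrier, counted from the reactant at its lowest located minimum, by 0.7 kcal/mol: the two values count as about the same. Within the pair sharing a basis set, going from B3LYP-D3(BJ)/def2-SVP to B3LYP/6-31G(d)//B3LYP-D3(BJ)/def2-SVP, in electronic energy in the gas phase, raises the barrier, counted from the reactant at its lowest located minimum, by 1.3 kcal/mol. For the second member of that pair, going from B3LYP-D3(BJ)/def2-SVP to M06-2X/6-31G(d)//B3LYP-D3(BJ)/def2-SVP, in electronic energy in the gas phase, raises the barrier, counted from the reactant at its lowest located minimum, by 2.9 kcal/mol. Finally, going from B3LYP-D3(BJ)/def2-SVP to ωB97X-D/def2-TZVP//B3LYP-D3(BJ)/def2-SVP, in electronic energy in the gas phase, raises the barrier, counted from the reactant at its lowest located minimum, by 7.1 kcal/mol.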